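Take the two structures on the left, `O=[C:6]=[CH:1]F` and `CC(C)[CH:5]=[C:8]=O`, and read what you find on the reacting atoms. In the one, a fluorine stands on C1. In the other, an isopropyl group stands on C5. C6 and C8 are the central carbons of the two ketene units, and each of them bears an oxygen. And what do you find on the right? One molecule, `CC(C)[C@H:5]1[C:6](=O)[C@@H:1](F)[C:8]1=O`. As drawn, from left to right, this step is a [2+2] cycloaddition of two ketenes to a cyclobutane-1,3-dione.

Which bonds are new on the product side? You can count two. C1-C8 forms between the fluorine-bearing carbon of one partner and the central carbon of the other. C6-C5 forms between the remaining central carbon and the isopropyl-bearing carbon. What is gone? As drawn, no pair of atoms comes apart, but each ketene gives up a carbon-carbon double bond. C1-C6 drops to a single bond. C5-C8 drops to a single bond as well.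

How large is the new ring? It has four members, all of them carbon. Where do the two substituents end up? You find C1 and C5 opposite each other, with C6 and C8 between them. Each of these two atoms is drawn with a defined configuration in the product.

Both reaction energies are differences between the separate, relaxed molecules of the two sides, product side less reactant side; the class is one in which two molecules become one; the level is B3LYP-D3(BJ)/def2-SVP in the gas phase, for geometries and harmonic frequencies too. A correction of +3.8 kcal/mol leads from this step's reaction energy of -38.7 kcal/mol in electronic energy to -34.9 kcal/mol with zero-point energy. The correction is a change in zero-point energy, the energy that every vibration keeps even at absolute zero: one molecule made from two has more vibrations than the two had together. Class aside, over 22,029 computed steps in which two molecules become one, none larger than 28 non-hydrogen atoms, the median of the corrections is +4.5 kcal/mol and four in five fall between +3.4 kcal/mol and +5.6 kcal/mol; without a class to go by, the estimate is the electronic reaction energy plus 4.5 kcal/mol, give or take 1.1 kcal/mol. That count is mostly of cycloadditions, though, and a whole class of any kind can lie outside its margin. In this class by itself 52 steps are counted: a median correction of +3.4 kcal/mol, with four in five from +3.2 kcal/mol to +3.7 kcal/mol; this step's own correction lies over that range. To estimate the reaction energy with zero-point energy of a further step of this class, add 3.4 kcal/mol to its electronic reaction energy and allow 0.3 kcal/mol, that range's farthest reach from its median; the two margins come from how far the corrections scatter; the error of the level itself is in neither. On this step the coarser rule gives -34.2 kcal/mol against -34.9 kcal/mol computed: 0.7 kcal/mol apart, inside the coarser rule's margin of 1.1 kcal/mol. The class's rule on this step: -38.7 kcal/mol plus 3.4 kcal/mol gives -35.3 kcal/mol, 0.4 kcal/mol from the computed -34.9 kcal/mol, outside the class's margin of 0.3 kcal/mol; here the class's rule comes nearer.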